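I begin with what the forecaster could see: the structures, the bonds that change and the question asked. It could see no number of the calculation. I write the step down as drawn: `[cH:4]1[c:7](CN2C(c3[nH]nc(c3C2)NC(=O)c2ccccc2)(C)C)ccc[c:6]1OC.[CH3:1]>>C1=[C:6]([C@@H:4]([CH3:1])[C:7](CN2Cc3c(C2(C)C)[nH]nc3NC(=O)c2ccccc2)C=C1)OC`. The step is an addition of a small carbon radical to a ring carbon of a six-membered aromatic ring.

I read the labels with care. C1 is the carbon of the methyl radical. C4 is a ring carbon of the substrate, and it carries a hydrogen. C4 stands between C6, which bears the methoxy group, and C7, which bears the side chain. One bond forms, C4-C1. In the product, C7-C4 and C6-C4 are drawn as single bonds.

Now I follow the forecaster's reasoning, one step at a time. The forecaster reasoned that the ring would begin to pay for its stabilization before the new bond gave much back. It expected an exothermic step with a real barrier. The forecaster judged that polar effects from the substituents should be small. It reasoned that spin would gather on C6, C7 and the para position. The methoxy oxygen should help a little through its lone pair, while the alkyl group should add a weak effect. That should bring the barrier slightly under that of a ring without substituents. The two flanking groups should cost the incoming methyl radical only a small penalty. The forecaster reasoned that such a step should show a long forming bond at the transition state. It guessed one value for the barrier and one length for C4-C1.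

Now I turn to the calculation. The neural network potential OrbMol v2 yielded both energies and geometries. Values are gas-phase electronic energy, counted from the separate molecules.

I take the energy of the whole step next, and I write down a -21.0 kcal/mol reaction energy, between the separated, relaxed molecules of the two sides. How high is the climb? The computation gives a barrier of 6.2 kcal/mol. The blind guess of 8.5 kcal/mol for the barrier ended up 2.3 kcal/mol too high. One initial conformer lies behind the barrier.

I commit to that and move to the ring bonds. I note C7-C4 at 1.38 Å at the reactant end and C6-C4 at 1.39 Å in the path's first minimum. Next I find C7-C4 at 1.41 Å in the transition structure and C6-C4 at 1.41 Å in the transition structure. I then find C7-C4 of length 1.50 Å at the path's product end and C6-C4 at 1.50 Å in the path's last minimum, with C4-C1 of length 1.55 Å at the product end of the path.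

One length remains, the forming bond at the transition state. The optimised structure has C4-C1 at 2.21 Å in the transition state. The guess of 2.27 Å for C4-C1 lay 0.06 Å too long. The potential stands in for ωB97M-V in def2-TZVPD. A fit to DFT on similar steps raised the energy of the separated reactants by four tenths of a kcal/mol.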